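Notes to self on the methoxy shift in `[H]/N=[C:4](/[N:7]=[CH:1]/C)[O:6]C`. Start with what sits where. C4 carries three heteroatoms: an imino nitrogen with its hydrogen, the methoxy oxygen O6, and N7. N7 is doubly bonded to C1, and C1 bears a hydrogen and a methyl group. In the product `C[O:6][CH:1](C)[N:7]=[C:4]=N` the methoxy group stands on C1, and C4 is left with two nitrogens, both drawn with double bonds. So the bookkeeping is short: C1-O6 forms, C4-O6 breaks, C1-N7 drops to a single bond, and C4-N7 rises to a double bond. The labelled reaction is `[H]/N=[C:4](/[N:7]=[CH:1]/C)[O:6]C>>C[O:6][CH:1](C)[N:7]=[C:4]=N`. The reacting atoms C1, N7, C4 and O6 close a ring of four atoms at the transition state.

What would one expect from the drawing alone? The forecaster reasoned that O6 uses a lone pair on C1 while its bond to C4 is cut. It thought that this would make the shift cheaper than a forbidden sigmatropic one, but that the four-membered geometry should still make it costly. The forecaster argued that the methyl group on C1 and the nitrogens on C4 would steady the partial charges, so it expected a single saddle with no ion pair or hidden intermediate in between. The forecaster thought that C4 gives up its alkoxy group readily, so the bond from C4 to oxygen should loosen ahead of the closing of the new one. The saddle point was expected to be central.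

Now the path itself, reactant end to product end. Two conventions to fix beforehand. For the energies, unless something else is named, an energy here is an electronic energy at B3LYP-D3(BJ)/def2-SVP in the gas phase, and a barrier is counted from the minimum at the reactant end of the path. For the bonds, bond orders are Wiberg bond orders in the IAO basis.

The thing to watch is the pair of carbon-oxygen contacts, meaning where O6 stands between its old carbon and its new one. On the way up, 24% into the stretch of the path in which the bonds change, the electronic energy at B3LYP-D3(BJ)/def2-SVP in the gas phase stands at 37.4 kcal/mol above the minimum at the reactant end of the path; C1-O6 is 2.16 Å long (bond order 0.10), C4-O6 is 1.46 Å long (0.88).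

Next, look at the same two distances at the top of the profile, where O6 is shared between both carbons. There, 53% into that stretch the energy stands at 48.7 kcal/mol; C1-O6 is 1.86 Å long (bond order 0.46), C4-O6 is 1.68 Å long (0.58). That is the saddle point: the transition state lies at 53% of the stretch of the path in which the bonds change. On its position, the blind forecast that the transition state would be central holds: judged by how far the bond changes have come, the transition state is central.

Which carbon-oxygen bond moves when? For the new bond, C1-O6 reaches half of its change at 55% of the stretch of the path in which the bonds change. For the old bond, C4-O6 reaches half of its change at 57% of that stretch. As for the sequence, the blind forecast that C4-O6 would change before C1-O6 along the path stays open: the calculation does not settle it.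

How many stages does the path have? The forecast that the path would run in one stage holds: the path runs in one stage.

Last question: how high is it? The path's own level gives a barrier of 48.7 kcal/mol in electronic energy above the minimum at the reactant end of the path at B3LYP-D3(BJ)/def2-SVP in the gas phase. A single-point refinement on the same geometries yields a barrier of 50.0 kcal/mol in electronic energy above the minimum at the reactant end of the path at ωB97M-V/def2-TZVP//B3LYP-D3(BJ)/def2-SVP in the gas phase. Regarding the height, the blind forecast of 36.0 kcal/mol for the barrier in electronic energy above the minimum at the reactant end of the path at B3LYP-D3(BJ)/def2-SVP in the gas phase was 12.7 kcal/mol too low.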